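On seeing `C[S:2]Cc1cccc(Cl)c1.CO[CH2:6][Br:9]>>CO[CH2:6][S@@+:2](C)Cc1cccc(Cl)c1.[Br-:9]`, the forecaster thought at once of C6 with its bromine and its ether oxygen.

As drawn, from left to right, this step is a bimolecular alkylation of a sulfide by an alkyl halide to a sulfonium salt.

Partner A is `C[S:2]Cc1cccc(Cl)c1`, which bears S2, and partner B is `CO[CH2:6][Br:9]`, which bears C6 and Br9. S2 carries a methyl group and a benzyl group with a chlorine on the ring, and C6 stands between the ether oxygen and Br9. S2-C6 forms and C6-Br9 breaks in this step. The sulfur ends up with three carbon neighbours and a formal positive charge, and the bromine leaves as bromide.

The forecaster reasoned that the oxygen on C6 would lend its lone pair to that carbon as the bromine departed. That help should open up the transition state and leave it stretched. The forecaster judged a halide of this sort to be among the most reactive alkylating agents. It reasoned that the chlorine on the ring should matter little to the sulfur, and that the lone pairs of the sulfur should suit a soft carbon.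

A neutral sulfide and a neutral halide should part as a cation and an anion, and the forecaster expected the polar medium to stabilise that charge along the path. Oxygen and medium should both ease the climb from the complex of the two partners, and the forecaster guessed a figure for it.

For the geometry, the forecaster expected C6-Br9 to be stretched well beyond a normal length. The incoming sulfur should still stand at a distance from C6, and the forecaster guessed one and the same value for S2-C6 and C6-Br9. Weighing the two, the forecaster concluded that the transition state would be central.

Now the calculation, and the shape of the path comes up for a start. The path runs in two stages through a single transition state, with no minimum between them. The saddle point carries a single imaginary frequency of 154i cm-1, and of the stretching of the two forming and breaking bonds in the imaginary mode, S2-C6 makes up 56%.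

What are the distances? For the bond to bromine, the path opens with C6-Br9 at 2.07 Å at the reactant end of the path. The optimised saddle point has C6-Br9 at 2.80 Å at the transition state. The forecast of 2.45 Å for C6-Br9 came out 0.35 Å too short.

The sulfur side has its reference in S2-C6 at 1.90 Å at the product end of the path. In the computed saddle point there stands S2-C6 at 2.66 Å at the transition state, and on that distance, the forecast of 2.45 Å for S2-C6 came out 0.21 Å too short.

The next question concerns the state of the two bonds at the saddle point. The charges are IAO charges and the bond orders are of Wiberg's kind, in the IAO basis, at B3LYP-D3(BJ)/ma-def2-SVP (with p functions on hydrogen). Here the calculation gives an S2-C6 bond order of 0.26 at the transition state next to a C6-Br9 bond order of 0.24. S2-C6 stands at 30% of its change in bond order, and C6-Br9 stands at 73% of its change in bond order. On average the two forming and breaking bonds stand at 51% of their change in bond order. The blind forecast that the transition state would be central holds: the transition state is central.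

Which frontier pairing is the narrower one? The gap from the HOMO of partner A to the LUMO of partner B at B3LYP-D3(BJ)/ma-def2-SVP (with p functions on hydrogen), 5.5 eV, is smaller than the gap from the HOMO of partner B to the LUMO of partner A at B3LYP-D3(BJ)/ma-def2-SVP (with p functions on hydrogen), 6.7 eV.

Where does the charge go? Br9 carries -0.23 e on Br9 at the reactant end of the path, and the saddle point has -0.81 e on Br9 at the transition state. S2 opens with 0.04 e on S2 at the reactant end of the path and reaches 0.19 e on S2 at the transition state. Counted by molecule, partner A has given up 0.22 e of charge at the transition state, and partner B has taken up 0.22 e of charge at the transition state.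

That leaves the energy of the step. What follows is free energy (low modes after Grimme, 1 M) at ωB97M-V/def2-TZVP on geometries from B3LYP-D3(BJ)/ma-def2-SVP (with p functions on hydrogen) in a conductor-like polarizable continuum model of acetonitrile wherever nothing else is named, with each barrier counted from the complex of the two partners; the geometries were optimised in that medium too. The surrounding continuum is one thing to ask about. Going from the gas phase to a conductor-like polarizable continuum model of acetonitrile at B3LYP-D3(BJ)/ma-def2-SVP (with p functions on hydrogen), both on the geometries optimised in a conductor-like polarizable continuum model of acetonitrile, in electronic energy, lowers the barrier, counted from the separated molecules, by 13.8 kcal/mol. The step closes with a reaction energy of -2.0 kcal/mol in free energy (low modes after Grimme, 1 M) between the minima at the two ends of the path at ωB97M-V/def2-TZVP//B3LYP-D3(BJ)/ma-def2-SVP (with p functions on hydrogen) in a conductor-like polarizable continuum model of acetonitrile.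

How high is the barrier itself? Keeping the structures of the saddle point and of the minima on both sides as B3LYP-D3(BJ)/ma-def2-SVP (with p functions on hydrogen) gave them, the barrier in free energy (low modes after Grimme, 1 M) above the complex of the two partners in a conductor-like polarizable continuum model of acetonitrile is 7.3 kcal/mol at B3LYP-D3(BJ)/ma-def2-SVP (with p functions on hydrogen), 7.6 kcal/mol at B3LYP-D3(BJ)/def2-TZVP, 10.8 kcal/mol at PBE0-D3(BJ)/def2-TZVP, 11.7 kcal/mol at ωB97X-D/def2-TZVP and 11.8 kcal/mol at ωB97M-V/def2-TZVP. The blind forecast of 14.0 kcal/mol for the barrier in free energy (low modes after Grimme, 1 M) above the complex of the two partners at ωB97M-V/def2-TZVP//B3LYP-D3(BJ)/ma-def2-SVP (with p functions on hydrogen) in a conductor-like polarizable continuum model of acetonitrile came out 2.2 kcal/mol too high.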